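The forecaster thought at once of an insertion: it pictured the double bond of `C=CO` wedging itself into a carbon-carbon single bond of `CC(=O)C(C)C` to give `CC(O)CC(=O)C(C)C`. What do the drawn structures themselves say? In the labelled reaction, `O[CH:3]=[CH2:5].CC(C)[C:1](=O)[CH3:8]>>CC(C)[C:1](=O)[CH2:5][CH:3](O)[CH3:8]`, C3-C8 forms, C5-C1 forms and C8-C1 breaks, while C3-C5 drops to a single bond. The four reacting atoms make up a ring of four at the transition state.

How high should the barrier be? The forecaster reasoned that breaking an ordinary carbon-carbon single bond while adding to an alkene in such a small ring would be very demanding. It expected the methyl carbon to sit awkwardly between its old partner and its new one. Some relief was expected from polarity: the forecaster argued that the hydroxyl group should make C5 nucleophilic, and that the carbonyl carbon C1 should be electrophilic. The forecaster concluded that this pairing should bring the barrier somewhat below what it assumed for comparable four-centre insertions.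

What should the two new bonds look like at the transition state? The forecaster expected C5-C1 to be close to a long single bond. It expected C3-C8 to remain quite long, since the methyl transfer was thought to be the critical event.

Where should the transition state lie? The forecaster judged that the distortion needed would keep it from being early despite the energy it expected to be released. With one bond expected to be almost made and the methyl group expected to be only partly transferred, the forecaster guessed central.

Bond orders (Wiberg, IAO basis) and IAO charges are ours, at B3LYP-D3(BJ)/def2-SVP on the geometries of the RGD1 data set. The saddle point and the energies are that set's own: electronic energies at B3LYP-D3/TZVP in the gas phase, each side as the set optimised it, each molecule on its own. The set assigned the saddle point to this reaction with a trained classifier, and it reports no path followed from it at a DFT level.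

What has to be known about the geometry is the separation in each new bond. The optimised saddle point has C5-C1 at 1.63 Å at the transition state. On that bond, the forecast of 1.62 Å for C5-C1 came out 0.01 Å too short, which counts as a hit. The methyl carbon is the next thing to locate, and the same structure shows C3-C8 at 2.30 Å. The forecast of 2.25 Å for C3-C8 came out 0.05 Å too short, which counts as a hit. The bond to be given up also needs a number: the ring has C8-C1 at 1.92 Å.

Lengths alone do not say how much bonding there is, and for that the bond orders are needed. They come out as a C5-C1 bond order of 0.77, a C3-C8 bond order of 0.25 and a C8-C1 bond order of 0.57. The former double bond shows a C3-C5 bond order of 1.13. How much of its change has each bond made? In shares, C5-C1 has made 79% of its change in bond order, and C3-C8 has made 25% of its change in bond order. For the breaking bond, C8-C1 has made 43% of its change in bond order. A single figure for the whole ring is then wanted: the three forming and breaking bonds have made 49% of their change in bond order on average. As to where the saddle point lies, the blind forecast that the transition state would be central holds: the transition state is central.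

That leaves the energies. What does the product side look like in energy? The calculation gives a -24.4 kcal/mol reaction energy. The way back has a reverse barrier of 88.8 kcal/mol above the product. How high is the climb in the forward direction? It comes out as a 64.4 kcal/mol barrier above the separate reactants. Regarding that height, the blind forecast of 82.0 kcal/mol for the barrier came out 17.6 kcal/mol too high.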